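`C[Se@:8](=[O:5])[CH2:4]/[CH:1]=[CH:6]/c1cc(F)cc(F)c1`

The bonds of this step change inside a ring of five atoms at the transition state, Se8, O5, C6, C1 and C4, in the reaction `C[Se@:8](=[O:5])[CH2:4]/[CH:1]=[CH:6]/c1cc(F)cc(F)c1>>C[Se:8][O:5][C@@H:6](c1cc(F)cc(F)c1)[CH:1]=[CH2:4]`. The step drawn here, read from left to right, is a [2,3]-sigmatropic rearrangement of an allylic sulfoxide or selenoxide (the Mislow-Evans type).

What do the drawn structures say about those atoms? On the left, Se8 carries a methyl group, O5 and the methylene carbon C4. C4 is joined to C1, C1 is double-bonded to C6, and C6 bears a phenyl ring with two fluorines. On the right, C6-O5 is a new bond and C4-Se8 is lost. C1-C4 rises to a double bond, while C6-C1 drops to a single bond, and so does Se8-O5.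

Where do the geometries come from? The saddle point and the minima on both sides were optimised at B3LYP-D3(BJ)/def2-SVP, and every other level is a single point on those geometries. How high is the barrier at each level, how much energy separates reactant and product, and how far does each level stand from the geometry's own?

The setting, unless another is named: electronic energy, B3LYP-D3(BJ)/def2-SVP, the gas phase, with a barrier measured from the reactant at its lowest located minimum. At the level of the geometry, the step has a 9.4 kcal/mol barrier above the reactant at its lowest located minimum, in electronic energy at B3LYP-D3(BJ)/def2-SVP in the gas phase.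

What do the other levels give for this saddle point? Take the dispersion term away and the step has a 10.3 kcal/mol barrier above the reactant at its lowest located minimum, in electronic energy at B3LYP/def2-SVP//B3LYP-D3(BJ)/def2-SVP in the gas phase. A second basis set gives a 9.6 kcal/mol barrier above the reactant at its lowest located minimum, in electronic energy at B3LYP-D3(BJ)/6-31G(d)//B3LYP-D3(BJ)/def2-SVP in the gas phase. Next comes an 18.0 kcal/mol barrier above the reactant at its lowest located minimum, in electronic energy at M06-2X/def2-TZVP//B3LYP-D3(BJ)/def2-SVP in the gas phase. Then the calculation arrives at a 15.4 kcal/mol barrier above the reactant at its lowest located minimum, in electronic energy at PBE0-D3(BJ)/def2-TZVP//B3LYP-D3(BJ)/def2-SVP in the gas phase. The list of barriers closes with a 16.3 kcal/mol barrier above the reactant at its lowest located minimum, in electronic energy at ωB97X-D/def2-SVP//B3LYP-D3(BJ)/def2-SVP in the gas phase.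

Now the energy between the two ends of the step. The level of the geometry gives a -13.7 kcal/mol reaction energy between the reactant and the product, each at its lowest located minimum, in electronic energy at B3LYP-D3(BJ)/def2-SVP in the gas phase. Its counterpart with the dispersion term taken away gives a -14.3 kcal/mol reaction energy between the reactant and the product, each at its lowest located minimum, in electronic energy at B3LYP/def2-SVP//B3LYP-D3(BJ)/def2-SVP in the gas phase. The second basis set gives a -13.3 kcal/mol reaction energy between the reactant and the product, each at its lowest located minimum, in electronic energy at B3LYP-D3(BJ)/6-31G(d)//B3LYP-D3(BJ)/def2-SVP in the gas phase. Next stands a -12.1 kcal/mol reaction energy between the reactant and the product, each at its lowest located minimum, in electronic energy at M06-2X/def2-TZVP//B3LYP-D3(BJ)/def2-SVP in the gas phase. After it comes a -6.2 kcal/mol reaction energy between the reactant and the product, each at its lowest located minimum, in electronic energy at PBE0-D3(BJ)/def2-TZVP//B3LYP-D3(BJ)/def2-SVP in the gas phase. The remaining level gives a -16.5 kcal/mol reaction energy between the reactant and the product, each at its lowest located minimum, in electronic energy at ωB97X-D/def2-SVP//B3LYP-D3(BJ)/def2-SVP in the gas phase.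

How far does each barrier stand from the one at the level of the geometry? For the dispersion term, at B3LYP-D3(BJ)/def2-SVP, in electronic energy, the D3(BJ) dispersion term moves the barrier, counted from the reactant at its lowest located minimum, by 0.9 kcal/mol: the two values count as about the same. For the second basis set, with B3LYP-D3(BJ)/def2-SVP as the reference, B3LYP-D3(BJ)/6-31G(d)//B3LYP-D3(BJ)/def2-SVP moves the barrier, counted from the reactant at its lowest located minimum, by no more than 0.2 kcal/mol, in electronic energy in the gas phase: the two values count as about the same. The next level brings a shift of its own: with B3LYP-D3(BJ)/def2-SVP as the reference, M06-2X/def2-TZVP//B3LYP-D3(BJ)/def2-SVP gives a barrier, counted from the reactant at its lowest located minimum, that is 8.6 kcal/mol higher, in electronic energy in the gas phase. The one after it is of the same form: with B3LYP-D3(BJ)/def2-SVP as the reference, PBE0-D3(BJ)/def2-TZVP//B3LYP-D3(BJ)/def2-SVP gives a barrier, counted from the reactant at its lowest located minimum, that is 6.0 kcal/mol higher, in electronic energy in the gas phase. For the remaining level, with B3LYP-D3(BJ)/def2-SVP as the reference, ωB97X-D/def2-SVP//B3LYP-D3(BJ)/def2-SVP gives a barrier, counted from the reactant at its lowest located minimum, that is 6.9 kcal/mol higher, in electronic energy in the gas phase.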